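On seeing the two structures, the forecaster thought of a double hydrogen transfer in which one molecule hands over two hydrogens and is left as carbon dioxide. The drawn reaction is `O=[CH:8][OH:3].[H]/[N:9]=[N:6]\N=C>>O=[C:8]=[O:3].C=N[NH:6][NH2:9]`. Partner A is `O=[CH:8][OH:3]`, which bears H3, C8, O3 and H8, and partner B is `[H]/[N:9]=[N:6]\N=C`, which bears N6 and N9. Read off the structures alone, four bonds to hydrogen are at stake: O3-H3 breaks and H3-N9 forms, while C8-H8 breaks and H8-N6 forms. The reacting atoms at the transition state form a ring of six atoms.

The forecaster reasoned that H3 would travel as a proton and H8 as a hydride. It reasoned that the two transfers should help one another, since loss of the proton would build negative charge that pushes the carbon-bound hydrogen out. The forecaster argued that the arriving proton would make N6 a readier acceptor of the hydride, and that the imine arm next to N6 should take some height off the barrier. Moving a hydride from carbon to nitrogen was nevertheless expected to be demanding, and the barrier was guessed on that footing. The forecaster judged the proton transfer to be the easier of the two, so the hydride was expected to stand close to midway, somewhat nearer to its origin than to its destination. The forecaster concluded that the two transfers would balance, and that the release of carbon dioxide should keep the saddle point from lying late.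

The optimised saddle point is characterised by a single imaginary frequency of 623i cm-1. Geometry comes before energy here, and the hydride's departure is the natural place to begin. The carbon-hydrogen bond starts with C8-H8 measuring 1.12 Å at the reactant end of the path, and the saddle point has C8-H8 measuring 1.22 Å at the transition state. The forecast of 1.30 Å for C8-H8 is 0.08 Å longer than the calculated value and counts as a hit. At the receiving nitrogen the computed structure shows H8-N6 measuring 1.64 Å. On this distance, the forecast of 1.40 Å for H8-N6 is 0.24 Å shorter than the calculated value. The proton's two bonds complete the ring, with O3-H3 measuring 1.48 Å and H3-N9 measuring 1.10 Å.

Lengths alone do not say how far each bond has come, and for that a convention is needed: bond orders are Wiberg bond orders in the IAO basis and charges are IAO charges, at B3LYP-D3(BJ)/def2-SVP. For the hydride pair, C8-H8 has made 27% of its change in bond order at the transition state, and H8-N6 has made 27% of its change in bond order. For the proton pair, O3-H3 has made 71% of its change in bond order, and H3-N9 has made 69% of its change in bond order. Over the whole ring, on average the four forming and breaking bonds stand at 49% of their change in bond order. As to where the saddle point lies along the reaction, the blind forecast that the transition state would be central holds: this is a central transition state.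

What remains is the height of the climb. A word on conventions: barriers are counted from the complex of the two partners; unless something else is named they are given in electronic energy, in the gas phase, at M06-2X/def2-TZVP//B3LYP-D3(BJ)/def2-SVP. Between the two ends, the calculation yields a reaction energy in electronic energy between the minima at the two ends of the path at M06-2X/def2-TZVP//B3LYP-D3(BJ)/def2-SVP in the gas phase that comes to -27.2 kcal/mol. A second functional on the same geometries returns a 45.6 kcal/mol barrier in electronic energy above the complex of the two partners at ωB97M-V/def2-TZVP//B3LYP-D3(BJ)/def2-SVP in the gas phase. The reference treatment arrives at a 45.0 kcal/mol barrier in electronic energy above the complex of the two partners at M06-2X/def2-TZVP//B3LYP-D3(BJ)/def2-SVP in the gas phase. The blind forecast of 27.0 kcal/mol for the barrier in electronic energy above the complex of the two partners at M06-2X/def2-TZVP//B3LYP-D3(BJ)/def2-SVP in the gas phase lies 18.0 kcal/mol under the calculated value.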